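Let us put the step on the board, `O=[c:6]1[o:2][n:5][c:1](-[c:8]2ccc(C(F)F)s2)[o:7]1>>O=[C:6]=[O:2].FC(F)c1cc[c:8]([N:5]=[C:1]=[O:7])s1`, and start with the bonds. C8-N5 forms. C8-C1 breaks, N5-O2 breaks and C6-O7 breaks, so one bond is made and three are lost. C1-O7 rises to a double bond in the isocyanate, and O2-C6 rises to a double bond in carbon dioxide. Now look at what that does to the atoms. C8 is bonded to C1 in the reactant and to N5 in the product, so the sulfur ring with its difluoromethyl group changes its partner from carbon to nitrogen. The ring of the reactant comes apart into two molecules: C6 leaves with O2 and its carbonyl oxygen, while N5, C1 and O7 stay with the sulfur ring.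

The step drawn here, read from left to right, is a loss of carbon dioxide from a dioxazolone to an isocyanate (the Lossen type).

What do we mean when we say the barrier of this step? Which energy do we take, and counted from where? How high does the saddle point stand above the reactant? And what becomes of that number when the structures stay fixed and the level changes?

We need a convention on the board before we write any energy: unless something else is named, barriers are counted from the reactant at its lowest located minimum and given in electronic energy, in the gas phase, at ωB97M-V/def2-TZVP//B3LYP-D3(BJ)/def2-SVP. With that convention, the reactant `O=c1onc(-c2ccc(C(F)F)s2)o1` faces a 44.2 kcal/mol barrier in electronic energy above the reactant at its lowest located minimum at ωB97M-V/def2-TZVP//B3LYP-D3(BJ)/def2-SVP in the gas phase.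

That is one number for one saddle point. We leave the geometries alone now and change only the functional and the basis set, writing the values side by side. One set of structures, the saddle point and the minima on both sides as optimised at B3LYP-D3(BJ)/def2-SVP, gives a barrier in electronic energy above the reactant at its lowest located minimum in the gas phase of 41.2 kcal/mol at B3LYP-D3(BJ)/def2-SVP, 40.2 kcal/mol at B3LYP-D3(BJ)/6-31G(d), 37.3 kcal/mol at B3LYP-D3(BJ)/def2-TZVP, 46.1 kcal/mol at PBE0-D3(BJ)/def2-TZVP and 44.2 kcal/mol at ωB97M-V/def2-TZVP.

We take the level of the geometries themselves as our reference and read each shift against it. Keeping the functional, going from B3LYP-D3(BJ)/def2-SVP to B3LYP-D3(BJ)/6-31G(d)//B3LYP-D3(BJ)/def2-SVP, in electronic energy in the gas phase, moves the barrier, counted from the reactant at its lowest located minimum, by 1.0 kcal/mol: the two values count as about the same. Still with that functional, going from B3LYP-D3(BJ)/def2-SVP to B3LYP-D3(BJ)/def2-TZVP//B3LYP-D3(BJ)/def2-SVP, in electronic energy in the gas phase, lowers the barrier, counted from the reactant at its lowest located minimum, by 3.9 kcal/mol. Changing the functional as well, going from B3LYP-D3(BJ)/def2-SVP to PBE0-D3(BJ)/def2-TZVP//B3LYP-D3(BJ)/def2-SVP, in electronic energy in the gas phase, raises the barrier, counted from the reactant at its lowest located minimum, by 4.9 kcal/mol.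

Where does the step lead? It leads to carbon dioxide and the isocyanate, `O=C=O` and `O=C=Nc1ccc(C(F)F)s1`. The step shows a reaction energy that comes to -45.0 kcal/mol in electronic energy between the minima at the two ends of the path at B3LYP-D3(BJ)/def2-SVP in the gas phase. The step has a reaction energy that comes to -39.7 kcal/mol in electronic energy between the minima at the two ends of the path at ωB97M-V/def2-TZVP//B3LYP-D3(BJ)/def2-SVP in the gas phase.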